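Student: What happens to the ring in `C[C:9]1=[C:7](C)[C@H:3](C2CC2)[C:1]1=O>>C[C:9](/[C:7](C)=[CH:3]/C1CC1)=[C:1]=O`, and what does the step cost?

Tutor: Start with the bonds. C1-C3 breaks, and the drawing shows no new link between atoms. C1-C9 rises to a double bond. C7-C3 rises to a double bond. C9-C7 drops to a single bond.

As drawn, from left to right, this step is an electrocyclic ring opening of a cyclobutenone to a vinylketene.

Now look at what sits around those atoms. The reactant is a four-membered ring. C1 carries the carbonyl oxygen, C3 carries a hydrogen and the cyclopropyl ring, and C7 and C9 each carry a methyl group. The bond that breaks therefore joins the carbonyl carbon to the carbon bearing the cyclopropyl ring. Three questions are open. How far has C1-C3 stretched at the saddle point? Where do the other three bonds stand there? Does charge gather at either end of the breaking bond?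

Take the stretch first. The optimised structure starts with C1-C3 at 1.57 Å at the reactant end of the path and reaches the saddle point with C1-C3 at 2.13 Å at the transition state. To follow the electrons, we need a measure of each bond: bond orders are Wiberg bond orders in the IAO basis and charges are IAO charges, at B3LYP-D3(BJ)/def2-SVP. In the calculation, C1-C3 stands at 58% of its change in bond order at the transition state, with a bond order of 0.40 for C1-C3. The three bonds of the chain stand as follows: the saddle point has a bond order of 1.34 for C1-C9, a bond order of 1.31 for C7-C3 and a bond order of 1.35 for C9-C7.

For the charges, compare each atom with itself. The carbonyl carbon has 0.36 e on C1 at the reactant end of the path, then 0.37 e on C1 at the transition state. The carbon bearing the cyclopropyl ring has -0.15 e on C3 at the reactant end of the path, then -0.22 e on C3 at the transition state.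

Where does this point lie between reactant and product? Here, the transition state is central. As for the course of the path, the path has a single stage.

How high is the climb? For the energies, unless something else is named, barriers are counted from the reactant at its lowest located minimum and given in free energy (harmonic, 1 M), in the gas phase, at PBE0-D3(BJ)/def2-TZVP//B3LYP-D3(BJ)/def2-SVP. The ring opening faces a 25.5 kcal/mol barrier at PBE0-D3(BJ)/def2-TZVP//B3LYP-D3(BJ)/def2-SVP in the gas phase, in free energy (harmonic, 1 M), above the reactant at its lowest located minimum. What does a continuum medium do to that climb? Here, at B3LYP-D3(BJ)/def2-SVP, in electronic energy, the SMD (solvation model based on density) continuum model of acetonitrile in place of the gas phase moves the barrier, counted from the reactant at its lowest located minimum, by 0.9 kcal/mol: the two values count as about the same. Where does the step end? The open chain stands at a reaction energy of 4.5 kcal/mol at PBE0-D3(BJ)/def2-TZVP//B3LYP-D3(BJ)/def2-SVP in the gas phase, in free energy (harmonic, 1 M), between the reactant and the product, each at its lowest located minimum.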